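A: One bond to make and one to break in `C/[N:8]=[C:6](\C)[O:9][C:7](=O)c1ccc([N+](=O)[O-])cc1>>C[N:8]([C:6](C)=[O:9])[C:7](=O)c1ccc([N+](=O)[O-])cc1`: N8-C7 forms and O9-C7 breaks.

B: Where does C7 start, and what does it carry?

A: C7 is a carbonyl carbon. It is joined to O9, to its own carbonyl oxygen and to a six-carbon ring that has a nitro group para to it. That whole nitrobenzoyl group is what changes its place.

B: And the atoms it leaves and reaches?

A: O9 and N8 are both bonded to C6, the carbon that also bears a methyl group. In the reactant C6 has a double bond to N8 and a single bond to O9, and N8 carries a second methyl group. C7 is attached at one end of the chain O9, C6, N8 and has to end up at the other.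

B: Does anything else have to happen at C6?

A: Yes. In the product N8 has three carbon neighbours: the methyl carbon, C6 and C7. C6-N8 drops to a single bond. C6-O9 rises to a double bond, and O9 is now the oxygen of a new carbonyl group on C6.

B: What is the product, then?

A: An imide: N8 bears the acetyl group built from C6 and O9, the nitrobenzoyl group around C7, and its methyl group.

B: Is any atom added or lost between left and right?

A: Neither. Reactant and product are isomers, and the six-carbon ring, the nitro group, both methyl groups and the carbonyl group at C7 stand as drawn on both sides. Every change of bonding falls on four atoms: C6, C7, N8 and O9.

B: How high is the pass between the two structures?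

A: Each number in a solvent rests on single points at the gas-phase geometries, in electronic energy at B3LYP-D3(BJ)/def2-SVP, and is set against the gas phase; the barrier is counted from the minimum at the reactant end of the path; up to 0.5 kcal/mol counts as about the same. The calculation finds a barrier of 17.4 kcal/mol in the gas phase for the transfer of C7 from O9 to N8.

B: In acetonitrile the conductor-like model lowers the barrier by 1.9 kcal/mol and SMD lowers it by 1.9 kcal/mol.

A: In toluene the conductor-like model lowers the barrier by 1.0 kcal/mol and SMD lowers it by 1.5 kcal/mol.

B: In the conductor-like model the barrier comes out 0.9 kcal/mol lower in acetonitrile than in toluene.

A: The charges are IAO charges. The labelled atoms are N8, the nitrogen with the methyl group; C6, the carbon between N8 and O9 with the other methyl group; O9, the oxygen linking C6 to C7; and C7, the carbonyl carbon of the nitrobenzoyl group; at them N8-C7 forms, O9-C7 breaks, C6-O9 rises to a double bond and C6-N8 drops to a single bond.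

B: The labelled atoms bear about as much charge, whatever its sign, at the transition state as at the reactant end of the path. In every 100 steps computed alike whose labelled atoms bear about as much charge, signs aside, at the transition state, acetonitrile in the conductor-like model lowers the barrier in 55, raises it in 12 and leaves it about the same in 33: this step belongs to the 55 with the lower barrier; in SMD acetonitrile lowers this step's barrier.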